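The reaction `C[C:5]#[CH:9].C1CC1[S:7][OH:2]>>C/[CH:5]=[CH:9]/[S@:7](C1CC1)=[O:2]` brings together two small molecules. In the alkyne `[CH:9]#[C:5]C`, C5 carries a methyl group and C9 a hydrogen atom. In the other partner, `[OH:2][S:7]C1CC1`, S7 carries the cyclopropyl group on one side and O2 on the other, and O2 carries H2. Two bonds form, C9-S7 and C5-H2, and one breaks, O2-H2, all in the same step. C5-C9, a triple bond in the alkyne, stands as a double bond in the product `C/[CH:5]=[CH:9]/[S@@:7](=[O:2])C1CC1`, and S7-O2 goes from a single bond to a double bond. The second member of the pair has the ethyl group on S7 in place of the cyclopropyl group: `CC[S:7][OH:2]` reacts with the same alkyne to give `C/[CH:5]=[CH:9]/[S@@:7](=[O:2])CC`. The cyclopropyl group is a three-membered carbon ring, the ethyl group an open chain of two carbons. Either way the varied group stands directly on S7, an atom that gains a bond, and O2, the neighbour of S7, gives up H2.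

What does the exchange do to the barrier? How far has each bond come at the transition state? Where does each member end? The setting, unless another is named: electronic energy, ωB97M-V/def2-TZVP//B3LYP-D3(BJ)/def2-SVP, the gas phase, with a barrier measured from the separated molecules. In the calculation, from the cyclopropyl member to the ethyl member the barrier in electronic energy above the separated molecules at ωB97M-V/def2-TZVP//B3LYP-D3(BJ)/def2-SVP in the gas phase goes down by 1.9 kcal/mol, from 19.0 kcal/mol to 17.1 kcal/mol.

The transition state of each member comes next. The varied group stands on S7. The bond to ask about now is C9-S7, and then the two bonds of the moving hydrogen, O2-H2 and C5-H2. The bond orders are of Wiberg's kind, in the IAO basis, at B3LYP-D3(BJ)/def2-SVP. Set side by side, the two members are about the same in the C5-H2 distance, the C9-S7 distance, the O2-H2 distance, the share of its change in bond order that C5-H2 has made, the share of its change in bond order that C9-S7 has made and the share of its change in bond order that O2-H2 has made, all at the transition state. Within each member, which of O2-H2 and C5-H2 is further along? At the transition state of the cyclopropyl member, O2-H2 and C5-H2 are about equally far along, and at the transition state of the ethyl member, O2-H2 and C5-H2 are about equally far along.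

Now the end of the step. By the optimised structures, the reaction energy in electronic energy between the separate, relaxed molecules of the two sides at ωB97M-V/def2-TZVP//B3LYP-D3(BJ)/def2-SVP in the gas phase for the cyclopropyl member, -29.3 kcal/mol, and that for the ethyl member, -30.1 kcal/mol, are about the same. Back at the two barriers, the barrier in electronic energy above the separated molecules at B3LYP-D3(BJ)/def2-SVP in the gas phase for the cyclopropyl member, 11.8 kcal/mol, and that for the ethyl member, 11.5 kcal/mol, are about the same.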